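Bonds to make in `O=C(C(F)(F)F)[C:1]#[N+:9][S-:5].C[C:6](C)=[N:7]C(F)(F)F>>C[C:6]1(C)[C:1](C(=O)C(F)(F)F)=[N:9][S:5][N:7]1C(F)(F)F`: C1-C6 and S5-N7. Bonds to break outright: none, as drawn. C1-N9 is triple on the left and double on the right, and C6-N7 drops to a single bond. As drawn, from left to right, this step is a 1,3-dipolar cycloaddition of a nitrile sulfide to an imine. This way round is one of two ways in which these two partners could add; calculation alone does not settle which way such partners take in an experiment.

Now the partners, one at a time. In `O=C(C(F)(F)F)[C:1]#[N+:9][S-:5]`, C1 is bonded to a carbonyl carbon that carries a trifluoromethyl group, and C1 is triply bonded to N9. N9 has the formal plus charge, and S5, at the end of the chain, has the formal minus charge. In `C[C:6](C)=[N:7]C(F)(F)F`, C6 carries two methyl groups and is doubly bonded to N7, and N7 carries a trifluoromethyl group. The pairing is fixed by the drawing: C1 goes to C6, S5 goes to N7, and N9 stays between C1 and S5.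

The product is `C[C:6]1(C)[C:1](C(=O)C(F)(F)F)=[N:9][S:5][N:7]1C(F)(F)F`. Its ring is five-membered. Going round it, the atoms are C6, C1, N9, S5 and N7, then back to C6. C1 keeps the carbonyl group and is doubly bonded to N9, N7 keeps its trifluoromethyl group, and C6 keeps both methyl groups. The formal charges are gone.

The drawings leave open the energy along the way and the place of the transition state on it. Conventions for these notes: unless the sentence names something else, read every energy as electronic energy at B3LYP-D3(BJ)/def2-SVP in the gas phase and every barrier as measured from the complex of the two partners. Also, the charges are IAO charges and the bond orders are of Wiberg's kind, in the IAO basis.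

Along the path, the atoms to watch are C1 with C6 and S5 with N7. Here, the point at 27% of the stretch of the path in which the bonds change has an electronic energy at B3LYP-D3(BJ)/def2-SVP in the gas phase of 18.2 kcal/mol above the complex of the two partners, with 2.26 Å for C1-C6 (bond order 0.20), 2.65 Å for S5-N7 (0.14).

Where does the transition state lie? 40% of the stretch of the path in which the bonds change lies before the transition state. How high is it? The climb comes out as a barrier of 19.9 kcal/mol at B3LYP-D3(BJ)/def2-SVP in the gas phase, in electronic energy, above the complex of the two partners. Beside it stands a barrier of 20.7 kcal/mol at ωB97M-V/def2-TZVP//B3LYP-D3(BJ)/def2-SVP in the gas phase, in electronic energy, above the complex of the two partners.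

How far have the two forming bonds come there? At the transition state the two forming bonds stand, on average, at 35% of their change in bond order; under 40% counts as early and over 60% as late, so it is early; the per cent of the stretch measures something else, the place on the way. The path runs in one stage.

Next stop, the same atoms again, C1 with C6 and S5 with N7. At this spot, the point at 99% of the stretch of the path in which the bonds change has an electronic energy at B3LYP-D3(BJ)/def2-SVP in the gas phase of 10.7 kcal/mol below the complex of the two partners, with 1.56 Å for C1-C6 (bond order 0.94), 1.97 Å for S5-N7 (0.82). The point at 99% of that stretch is not the path's end: its energy stands 7.7 kcal/mol above the minimum at the product end of the path. The calculation gives a reaction energy of -18.4 kcal/mol at B3LYP-D3(BJ)/def2-SVP in the gas phase, in electronic energy, between the minima at the two ends of the path. On the same geometries the more reliable ωB97M-V/def2-TZVP gives this step a reaction energy of -32.3 kcal/mol.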